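Let us put the step on the board: `c1(NC(=O)c2ccc(CNc3nccc(-c4cnccc4)n3)cc2)c(N)[c:4]c(cc1)OC[CH:9]=[CH2:7]>>c1ncc(cc1)-c1ccnc(NCc2ccc(C(=O)Nc3c([c:4]4[C@H:9](COc4cc3)[CH2:7])N)cc2)n1`. On the left, C4 is a ring carbon with no hydrogen, drawn as the radical centre. One ring neighbour of C4 carries the amino group, and the other carries the ether oxygen of the allyl group. In that allyl group, C9 is the inner alkene carbon and C7 the terminal methylene. What has to change? The new bond C9-C4 forms, and C7-C9 falls to a single bond. On the right, C7 is a methylene radical carbon attached to C9.

The step is an attack of an aryl radical on an allyl group that makes a five-membered ring.

The forecaster reasoned that an aryl sigma radical is very reactive. It reasoned that the step trades a weak pi bond for a strong sigma bond. From these structures one would expect a low intrinsic barrier and an early transition state. The forecaster judged the poor attack angle in the forming ring to be the main electronic cost. It thought that freezing the rotations of the allyl chain would add some entropy cost to the free energy. The forming bond should be long at the transition state, and the forecaster reasoned that the short tether would pull it slightly tighter than in an intermolecular addition.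

Now to the geometries. In the reactant we read C7-C9 measuring 1.32 Å at the reactant end of the path. The optimised transition state has C9-C4 of length 2.34 Å at the saddle point, with C7-C9 at 1.34 Å at the saddle point. The guess of 2.32 Å for C9-C4 was 0.02 Å too short. The product side shows a C9-C4 distance of 1.52 Å in the path's last minimum, alongside C7-C9 measuring 1.48 Å at the product end of the path.

How high is the climb? Barriers start from the starting minimum, as gas-phase free energy (1 atm, 298 K, low modes treated after Grimme). Behind both energies and geometries stands OrbMol v2, which is a neural network potential. For this ring closure the computation gives a 2.2 kcal/mol barrier. The blind forecast of 6.5 kcal/mol for the barrier turned out 4.3 kcal/mol too high. And the overall energy balance? The step comes out with a reaction energy of -34.7 kcal/mol from one end of the path to the other. The path was traced from one initial conformer. The potential approximates ωB97M-V in def2-TZVPD.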